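Exam question: for the step `C1CC1[NH2+:9][BH3-:6].COC[N:4]=[CH2:2]>>C1CC1[NH:9][BH2:6].COC[NH:4][CH3:2]`, how high is the barrier, how long are the changing bonds at the transition state, and what does that transition state look like?

The forecaster thought that H6 would move from boron to C2 as a hydride, and that H9 would move from N9 to N4 as a proton. The step drawn here, read from left to right, is a transfer of two hydrogens from an amine borane to an imine. Partner A is `[BH3-:6][NH2+:9]C1CC1`, which bears H6, B6, H9 and N9, and partner B is `[CH2:2]=[N:4]COC`, which bears C2 and N4. In partner A, N9 carries the cyclopropyl ring and H9, and B6 is joined to N9 and carries H6. In partner B, N4 bears the methoxymethyl group and is double-bonded to C2. As drawn, H6-C2 and H9-N4 form, while B6-H6 and H9-N9 break. C2-N4 drops to a single bond.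

The forecaster reasoned that B6-H6 would be hydridic and that C2 would be the electrophilic end of the imine. It concluded that hydride transfer would be the driving event. It expected B6-H6 to be stretched at the transition state. The forecaster argued that N9 would hold H9 with a comparatively strong bond. It reasoned that N4 would become strongly basic only once negative charge had reached it from the hydride. It thought that the methoxymethyl group would reduce the basicity of N4 further. It expected H9-N4 to be still long at the transition state. The forecaster judged that the step would be strongly exothermic, since strong bonds to hydrogen at carbon and at the amine nitrogen would replace weak ones. It inferred that such a step, with little charge separation required, should have an early transition state. From the same reasoning it guessed a figure for the barrier above the complex of the two partners.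

Now the calculation. What follows is electronic energy at ωB97M-V/def2-TZVP on geometries from B3LYP-D3(BJ)/def2-SVP in the gas phase, with each barrier counted from the complex of the two partners, wherever nothing else is named. As for the shape of the path, the path has a single stage. The step as a whole comes with a -28.8 kcal/mol reaction energy between the minima at the two ends of the path, in electronic energy at ωB97M-V/def2-TZVP//B3LYP-D3(BJ)/def2-SVP in the gas phase.

The frontier orbitals of the partners are the next question. The gap from the HOMO of partner A to the LUMO of partner B at B3LYP-D3(BJ)/def2-SVP, 6.7 eV, is smaller than the gap from the HOMO of partner B to the LUMO of partner A at B3LYP-D3(BJ)/def2-SVP, 7.6 eV. Then comes the energy spent on reshaping the two molecules. The electronic distortion energy of partner B at B3LYP-D3(BJ)/def2-SVP in the gas phase, 11.3 kcal/mol, is smaller than that of partner A, 25.4 kcal/mol. The 25.4 kcal/mol of electronic energy to distort partner A, the 11.3 kcal/mol of electronic energy to distort partner B and the electronic interaction energy of -34.6 kcal/mol between them add up to the barrier of 2.1 kcal/mol in electronic energy above the separated molecules at B3LYP-D3(BJ)/def2-SVP in the gas phase. For the step itself, the calculation arrives at a barrier that comes to 19.3 kcal/mol above the complex of the two partners, in electronic energy at ωB97M-V/def2-TZVP//B3LYP-D3(BJ)/def2-SVP in the gas phase. The blind forecast of 18.0 kcal/mol for the barrier in electronic energy above the complex of the two partners at ωB97M-V/def2-TZVP//B3LYP-D3(BJ)/def2-SVP in the gas phase came out 1.3 kcal/mol too low, which counts as a hit.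

For everything on bonds and charges from here on, by bond order is meant the Wiberg bond order in the IAO basis, by charge the IAO charge, at B3LYP-D3(BJ)/def2-SVP. Partner A has given up 0.17 e of charge at the transition state, and partner B has taken up 0.17 e of charge at the transition state.

Next comes the geometry, beginning at boron. The path starts from B6-H6 at 1.23 Å at the reactant end of the path and reaches B6-H6 at 1.38 Å at the transition state. The forecast of 1.38 Å for B6-H6 came out exactly right, which counts as a hit. On the receiving carbon, the optimised saddle point has H6-C2 at 1.45 Å, and the path closes with H6-C2 at 1.11 Å at the product end of the path. At N9 the path opens with H9-N9 at 1.03 Å at the reactant end of the path and passes through H9-N9 at 1.19 Å at the transition state. The length at N4 remains: the path ends with H9-N4 at 1.02 Å at the product end of the path and passes through H9-N4 at 1.40 Å at the transition state. The forecast of 1.60 Å for H9-N4 came out 0.20 Å too long.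

How far along is the transition state? Among the bonds to hydrogen, the bond order of H9-N9 at the transition state, 0.54, and that of B6-H6, 0.54, are about the same. The two heavy-atom bonds show C2-N4 with a bond order of 1.43 at the transition state and B6-N9 with a bond order of 0.93. H9-N9 and H9-N4 are about equally far along at the transition state, and at the transition state, B6-H6 and H6-C2 are about equally far along. On average the four forming and breaking bonds stand at 39% of their change in bond order at the transition state, and the calculation adds a synchronicity of 0.93 at the transition state. The blind forecast that the transition state would be early holds: the transition state is early.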